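The bonds to be made and changed in `Clc1cccc([N+:2]([CH-:7][CH:5]=[CH2:3])=[CH2:8])c1>>Clc1cccc([N:2]2[CH:7]=[CH:5][CH2:3][CH2:8]2)c1` are C8-C3, C7-C5, N2-C8 and C5-C3. The step drawn here, read from left to right, is a 1,5-electrocyclisation of a C-vinyl azomethine ylide. The reactant is an open chain of five atoms, read from one end to the other as C8, N2, C7, C5 and C3. N2 carries the formal positive charge, and C7, the carbon next to it, carries the formal negative charge. N2 holds three substituents: the methylene end C8, joined by a double bond; C7; and the aryl ring, a benzene ring with a chlorine atom meta to the point of attachment. C7 bears one hydrogen and links N2 to the vinyl group, in which C5 bears one hydrogen and C3 is a terminal methylene carbon. Each end of the chain is thus a methylene carbon, C8 on nitrogen and C3 on the vinyl group. These two ends are the atoms that must join, and each carries two hydrogens and no other substituent. Between the drawn structures, one bond forms, three change their order and none breaks. C8-C3 forms and joins the two ends. N2-C8 drops to a single bond, C5-C3 drops to a single bond, and C7-C5 rises to a double bond. The product, `Clc1cccc([N:2]2[CH:7]=[CH:5][CH2:3][CH2:8]2)c1`, is neutral as drawn and holds a new ring of five atoms; N2 in it bears the aryl ring and two ring carbons, and C3 and C8 are now ring methylene carbons. Electronic energies in the gas phase, barriers from the reactant at its lowest located minimum; both levels on geometries from B3LYP-D3(BJ)/def2-SVP. The barrier of this step: 8.7 kcal/mol at B3LYP-D3(BJ)/def2-SVP; 7.1 kcal/mol at ωB97M-V/def2-TZVP; the move, -1.6 kcal/mol. Of its class 93 steps are computed alike: for them that move has a median of -1.6 kcal/mol, and eight of ten lie between -1.9 kcal/mol and -0.6 kcal/mol: this step lies inside that span. In eight of ten or more of these steps the class's median, added to the barrier at B3LYP-D3(BJ)/def2-SVP, gave the barrier at ωB97M-V/def2-TZVP to within 1.0 kcal/mol: on a next step of the class computed alike allow for that much. For this step the sum is 7.1 kcal/mol and the barrier at ωB97M-V/def2-TZVP 7.1 kcal/mol: 0.0 kcal/mol apart, within the allowance; without the median added the miss is 1.6 kcal/mol; this step is one of the 93 steps counted.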